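Notes to self on the allyl aryl ether rearrangement of `FC(F)(F)Oc1c[cH:1][cH:10][cH:2][c:3]1[O:5][CH2:9][CH:8]=[CH2:6]` to `FC(F)(F)OC1=C[CH:1]=[CH:10][C@@H:2]([CH2:6][CH:8]=[CH2:9])[C:3]1=[O:5]`.

Bonds to keep track of. C2-C6 forms: that is the new carbon-carbon link between the ring carbon next to the ether carbon and the terminal methylene carbon of the allyl group. O5-C9 breaks: that is the ether bond between the oxygen and the allylic methylene carbon. Around these two, the drawn structures shuffle the multiple bonds. C3-O5 rises to a double bond, giving the ketone of the product. C9-C8 rises to a double bond, while C8-C6 drops to a single bond; the allyl group ends up turned round, attached through C6 and with C9 as its free methylene end. In the six-membered carbocycle, C2 goes from a flat ring carbon to a carbon bearing four substituents, one of them its hydrogen, and it is a stereocentre in the product. The trifluoromethoxy group stands on the ring carbon on the other side of C3 and takes no part in the list of changing bonds.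

Counting the atoms that carry the main changes: C2, C3, O5, C9, C8, C6. These six close a ring at the transition state, and the calculation has that ring as a boat. C1 and C10 are the labelled atoms outside it.

Questions for the walk along the path. How high is the top? Where on the path does the top lie? Do the cleavage at oxygen and the closure at carbon go hand in hand, or one after the other?

Two conventions need fixing up front. For bonding, by bond order is meant the Wiberg bond order in the IAO basis, by charge the IAO charge. For energies, barriers are counted from the minimum at the reactant end of the path; unless something else is named they are given in electronic energy, in the gas phase, at B3LYP-D3(BJ)/def2-SVP.

Now the walk from the reactant end. The thing to look at in the opening part of the stretch is the pair of distances across the ring of six: how long the ether bond is, and how much of a gap there is between C2 and C6. The computed path has this: 26% into the stretch of the path in which the bonds change, the electronic energy at B3LYP-D3(BJ)/def2-SVP in the gas phase stands at 28.8 kcal/mol above the minimum at the reactant end of the path; C2-C6 is 2.56 Å long (bond order 0.10), O5-C9 is 1.92 Å long (0.54).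

Next, where does the top lie? According to the calculation, the transition state comes at 54% of the stretch of the path in which the bonds change. The climb to that top comes out as a barrier of 35.1 kcal/mol in electronic energy above the minimum at the reactant end of the path at B3LYP-D3(BJ)/def2-SVP in the gas phase. A single-point recalculation on the same geometries yields a barrier of 42.4 kcal/mol in electronic energy above the minimum at the reactant end of the path at ωB97M-V/def2-TZVP//B3LYP-D3(BJ)/def2-SVP in the gas phase.

As for the sequence of the two main events, along the path O5-C9 changes before C2-C6.

What remains is the product end. There the things to check are whether C6 sits at a normal bonding distance from C2, how much contact is left between O5 and C9, and where the energy stands relative to the starting minimum. At the close of the stretch the molecule looks as follows: 99% into the stretch of the path in which the bonds change, the electronic energy at B3LYP-D3(BJ)/def2-SVP in the gas phase stands at 22.2 kcal/mol above the minimum at the reactant end of the path; C2-C6 is 1.65 Å long (bond order 0.87), O5-C9 is 2.64 Å long (0.02).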